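How high is the barrier for this copper step? Here is the drawing to read first: `[Cu:2]<-1(<-[CH:5](=[CH2:3]1)Cn1c(=O)c(N/N=C/c2c(cccc2)OC)nc2c1cccc2)([B:4]1OCCO1)<-[C:1]1N(C(C)C)C=CN1C(C)C>>[Cu:2]([C@@H:5](Cn1c2c(cccc2)nc(N/N=C/c2ccccc2OC)c1=O)[CH2:3][B:4]1OCCO1)<-[C:1]1N(C(C)C)C=CN1C(C)C`

In the start structure C3 and C5 are the alkene carbons, and together they hold Cu2 side-on. C3 is the terminal carbon, while C5 carries a methylene arm that runs to a ring nitrogen of a quinoxalinone, and that ring bears a methoxybenzylidene hydrazine group. In the starting complex Cu2 carries a diisopropyl imidazolylidene carbene and a boryl group. B4 belongs to a dioxaborolane ring. In the end structure C5 is a stereocentre holding Cu2, C3 and the methylene arm. What happens here is an insertion of an alkene into a copper-boron bond that leaves copper on the inner carbon. As the drawing has it, C3-B4 forms while Cu2-B4 and Cu2-C3 break. The drawing fixed the direction of addition, the calculation did not find it, and the direction that puts Cu2 on C3 is not told here. The energies and coordinates were taken from a neural network potential named OrbMol v2; OrbMol v2 aims to copy ωB97M-V/def2-TZVPD, and a small network trained at this level on similar steps corrected both geometries and energies. No other reactive group of the molecule was tried. The complex was treated as a singlet throughout.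

The forecaster was given the structures, the type of step, the method and a remark on the start, and no number. The forecaster reasoned that the strongly donating boryl group, with its empty p orbital on B4, drove the step: that orbital took density from the pi bond between C3 and C5, B4 attacked terminal C3, and Cu2 slid onto C5. It pictured a compact saddle point with Cu2, B4, C3 and C5 in one ring-like array, reached early on a strongly downhill path. It judged the carbene a firm, unchanging donor whose isopropyl groups added little crowding, and it reasoned that the electron-withdrawing heterocycle helped C5 hold copper a little, with the side chain kept away from boron. It reasoned that the weakly bound side-on start had little stabilisation to lose, yet the alkene still had to rotate into the plane holding copper and boron while the strong Cu2-B4 bond began to stretch. It expected a strong release of energy, with a pi bond and a copper-boron bond traded for a strong carbon-boron sigma bond and a copper-carbon bond, and with copper relaxing to a nearly linear shape. Finally, it judged that Cu2-B4 stretched moderately on the way to this early saddle point.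

Counting starts at the first minimum, with gas-phase electronic energy. The computation yields a climb of 9.0 kcal/mol to the saddle point. The barrier rests on one starting conformer. On the barrier the forecaster offered 10.0 kcal/mol, which is 1.0 kcal/mol too high. The second minimum sits 28.2 kcal/mol below the first, and the same profile gives a barrier of 37.2 kcal/mol for the way back. The guess for the end minus the start, -26.0 kcal/mol, turned out 2.2 kcal/mol too high.

Now the geometry, beginning with the bond at boron. Before the step Cu2-B4 is 2.04 Å, at the saddle point 2.08 Å. For Cu2-B4 in the transition state the guess stood at 2.15 Å, 0.07 Å too long. Next comes the bond from copper to the terminal carbon. Before the step Cu2-C3 is 2.00 Å, at the saddle point 2.00 Å, after the step 2.91 Å. C5-C3 moves from 1.39 Å before the step to 1.48 Å in the transition state and to 1.55 Å after the step, and before the step Cu2-C5 is 2.10 Å, at the transition state 2.03 Å, after the step 1.97 Å. Cu2-C1 comes to 1.93 Å at the transition state, against 1.99 Å before the step and 1.94 Å after the step. Last, the new bond. After the step C3-B4 stands at 1.56 Å. No length is given for C3-B4 in the transition structure, where the method is less sure.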